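What sits on the reacting atoms, before anything is claimed about them? The step as drawn is `[Cl:8][C:7][Cl:3].COC(=O)OC[C:1]#[CH:2]>>COC(=O)OC[C:1]1=[CH:2][C@@:7]1([Cl:8])[Cl:3]`. C7 carries two chlorine atoms, Cl3 and Cl8, and has no other neighbour. C2 is the terminal carbon of the triple bond and bears one hydrogen. C1 is the inner carbon of that triple bond and bears a methylene group. The oxygen on that methylene leads on to the carbonate group, so no atom of the carbonate group touches C1 directly. No atom in the drawing carries a formal charge. As drawn, from left to right, this step is an addition of a singlet carbene to an alkyne (a cyclopropene forms).

What must change can be read off as well. C7-C2 forms and C7-C1 forms. The triple bond between C1 and C2 is drawn as a double bond on the right. The right-hand structure holds a three-membered ring. C7 keeps both its chlorine atoms there, C2 keeps its hydrogen and C1 keeps its methylene group. That much is bookkeeping. What the drawing leaves open is how high the climb is, where the saddle point lies, how many stages the path has and which bond comes into being ahead of the other.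

Someone looking only at the structures would have to reason these out. The forecaster pictured C7 as an electrophilic centre taking up the electron pair of the alkyne. It reasoned that C7 would bond to C2 ahead of C1. C2 should be the easier carbon to reach and slightly the richer in electrons, since it bears only a hydrogen. The forecaster argued that the ester-bearing substituent on C1 would withdraw electrons through the bonds. The bond to C1 would then close as the geometry tightened. The forecaster thought that both bonds would still form in one continuous motion, through a single transition state and with no intermediate. The forecaster reasoned that the same substituent would damp the alkyne as a supplier of electrons, and that this would add to the barrier, while it expected the high reactivity of the carbene to hold the barrier back. The forecaster expected a strongly exothermic reaction and therefore an early transition state, with both new bonds still long.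

Each of these claims needs a number, and each number needs a definition. What exactly is being counted? What follows is electronic energy at B3LYP-D3(BJ)/def2-SVP in the gas phase wherever nothing else is named, with each barrier counted from the complex of the two partners. A claim about how far a bond has come needs a yardstick too: bond orders are Wiberg bond orders in the IAO basis.

Start with the saddle point. Where on the path does it lie? The transition state lies at 27% of the stretch of the path in which the bonds change. What stands around C7 at that place? At 27% of the stretch of the path in which the bonds change the electronic energy at B3LYP-D3(BJ)/def2-SVP in the gas phase is 3.5 kcal/mol above the complex of the two partners, with C7-C2 at 2.64 Å (bond order 0.26), C7-C1 at 2.14 Å (0.29).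

How high is this climb, stated as a barrier? The climb comes out as a barrier of 3.5 kcal/mol in electronic energy above the complex of the two partners at B3LYP-D3(BJ)/def2-SVP in the gas phase. Can one level be trusted alone? Beside it stands a barrier of 7.6 kcal/mol in electronic energy above the complex of the two partners at ωB97M-V/def2-TZVP//B3LYP-D3(BJ)/def2-SVP in the gas phase.

The height first: the blind forecast of 10.5 kcal/mol for the barrier in electronic energy above the complex of the two partners at B3LYP-D3(BJ)/def2-SVP in the gas phase was 7.0 kcal/mol too high. As for where the saddle point falls, the blind forecast that the transition state would be early holds: judged by how far the bond changes have come, the transition state is early. How many stages does the path have? The forecast that the path would run in one stage holds: the path has a single stage. Concerning the sequence, the forecast that C7-C2 would change before C7-C1 along the path has the numbers leaning against it: they put C7-C1 ahead, though not by enough on every measure for a firm call.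

What remains to look at is the same pair of distances at the far end of the stretch. How long are they there? At 100% of the stretch of the path in which the bonds change the electronic energy at B3LYP-D3(BJ)/def2-SVP in the gas phase is 49.2 kcal/mol below the complex of the two partners, with C7-C2 at 1.67 Å (bond order 0.91), C7-C1 at 1.44 Å (1.02). The point at 100% of that stretch is not the path's end: its energy stands 18.9 kcal/mol above the minimum at the product end of the path. The calculation gives a reaction energy in electronic energy between the minima at the two ends of the path at B3LYP-D3(BJ)/def2-SVP in the gas phase that comes to -68.1 kcal/mol.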